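`Br[C:2]([CH:5]=[CH2:1])=[CH2:6].O=C1NC(=O)[CH:8]=[CH:4]1`

Six carbons make up the ring in which everything changes here: C1, C5, C2 and C6 from the bromodiene, C4 and C8 from the imide. At the saddle point these reacting atoms form a ring of six atoms, and the approach is exo.

The diene is `Br[C:2]([CH:5]=[CH2:1])=[CH2:6]`, with the bromine on C2, an inner carbon of the four-carbon chain. Its partner is `O=C1NC(=O)[CH:8]=[CH:4]1`, a five-membered cyclic imide whose one carbon-carbon double bond is C4-C8. The product is `O=C1NC(=O)[C@@H:8]2[CH2:6][C:2](Br)=[CH:5][CH2:1][C@H:4]12`. Reading the drawings side by side gives the bookkeeping. C1-C4 forms and C6-C8 forms, two new bonds between the end carbons of the diene and the two alkene carbons of the imide. C1-C5 drops to a single bond, and C2-C6 drops to a single bond. C4-C8 drops to a single bond as well, and becomes the bond shared by the two rings of the product. C5-C2 rises to a double bond, and the bromine ends up on that new alkene.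

For somebody who wants to use a computed barrier, the open questions are plain. How high is the barrier for this step? And how far does the answer depend on the level at which the energy is evaluated? The saddle point and the minima on both sides were optimised at B3LYP-D3(BJ)/def2-SVP; the other levels are single points on those geometries.

A word on conventions comes next: what follows is electronic energy at B3LYP-D3(BJ)/def2-SVP in the gas phase wherever nothing else is named, with each barrier counted from the separated molecules.

For the geometry's own level the result is an 8.5 kcal/mol barrier in electronic energy above the separated molecules at B3LYP-D3(BJ)/def2-SVP in the gas phase. Keeping that method and exchanging the basis set yields a 7.8 kcal/mol barrier in electronic energy above the separated molecules at B3LYP-D3(BJ)/6-31G(d)//B3LYP-D3(BJ)/def2-SVP in the gas phase. The third level in the set returns an 11.1 kcal/mol barrier in electronic energy above the separated molecules at M06-2X/6-31G(d)//B3LYP-D3(BJ)/def2-SVP in the gas phase. The fourth comes out with a 12.5 kcal/mol barrier in electronic energy above the separated molecules at ωB97X-D/def2-SVP//B3LYP-D3(BJ)/def2-SVP in the gas phase.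

What does the step release? At the geometry's own level the calculation finds a reaction energy in electronic energy between the separate, relaxed molecules of the two sides at B3LYP-D3(BJ)/def2-SVP in the gas phase that comes to -48.7 kcal/mol. Then comes a reaction energy in electronic energy between the separate, relaxed molecules of the two sides at B3LYP-D3(BJ)/6-31G(d)//B3LYP-D3(BJ)/def2-SVP in the gas phase that comes to -48.1 kcal/mol. The third level has a reaction energy in electronic energy between the separate, relaxed molecules of the two sides at M06-2X/6-31G(d)//B3LYP-D3(BJ)/def2-SVP in the gas phase that comes to -53.1 kcal/mol. The fourth has a reaction energy in electronic energy between the separate, relaxed molecules of the two sides at ωB97X-D/def2-SVP//B3LYP-D3(BJ)/def2-SVP in the gas phase that comes to -56.9 kcal/mol.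

Now the shifts of the barrier against the geometry's own level, in the same order. In electronic energy in the gas phase, the change from B3LYP-D3(BJ)/def2-SVP to B3LYP-D3(BJ)/6-31G(d)//B3LYP-D3(BJ)/def2-SVP moves the barrier, counted from the separated molecules, by 0.7 kcal/mol, which counts as about the same. In electronic energy in the gas phase, the change from B3LYP-D3(BJ)/def2-SVP to M06-2X/6-31G(d)//B3LYP-D3(BJ)/def2-SVP raises the barrier, counted from the separated molecules, by 2.6 kcal/mol. In electronic energy in the gas phase, the change from B3LYP-D3(BJ)/def2-SVP to ωB97X-D/def2-SVP//B3LYP-D3(BJ)/def2-SVP raises the barrier, counted from the separated molecules, by 4.0 kcal/mol.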